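Notes to self on this step. What the forecaster could see: the two structures, the bonds that change, the level, the medium and what was asked. What it could not see: any number from the calculation.

The step as drawn: `[CH:9]#[N+:8][NH-:3].COC(=O)c1ccc([C:1]#[C:6]C)cc1>>COC(=O)c1ccc(-[c:1]2[nH:3][n:8][cH:9][c:6]2C)cc1`. As drawn, from left to right, this step is a 1,3-dipolar cycloaddition of a nitrile imine to an alkyne. Partner A is `[CH:9]#[N+:8][NH-:3]`, which bears N3, N8 and C9, and partner B is `C[C:6]#[C:1]c1ccc(C(=O)OC)cc1`, which bears C1 and C6.

Reading the drawing: in partner A, C9 is the terminal carbon, joined to N8 by a triple bond, and N8 carries the formal positive charge. N3 is the other end of the chain and carries the formal negative charge. In partner B, C1 and C6 share the triple bond, C1 carries the benzene ring with its ester group, and C6 carries the methyl group. Two bonds form, C9-C6 and N3-C1, and the product has a five-membered ring containing N3, N8, C9, C6 and C1.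

The forecaster reasoned that the addition would be strongly exothermic, so the saddle point should sit early with both new bonds still long. It argued that the carbon end of the dipole would carry the largest weight of the donor orbital. It reasoned that the acceptor orbital of the alkyne should be concentrated on C6, since charge developing on C1 could spread into the ring and the ester. The forecaster expected C9-C6 to be the main interaction and the shorter of the two forming bonds at the saddle point. The forecaster argued that the height of the barrier should be set by a very reactive dipole and an alkyne activated by conjugation with the arene.

Now the calculation, starting with the shape of the path. The path runs in one stage.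

Take the new carbon-carbon bond from its finished state. The path ends with a C9-C6 distance of 1.42 Å at the product end of the path. The optimised saddle point has a C9-C6 distance of 2.28 Å at the transition state. The forecast of 2.20 Å for C9-C6 was 0.08 Å too short, which counts as a hit.

The new nitrogen-carbon bond gets the same treatment. The path ends with an N3-C1 distance of 1.37 Å at the product end of the path. At the saddle point the structure has an N3-C1 distance of 2.50 Å at the transition state. The forecast of 2.45 Å for N3-C1 was 0.05 Å too short, which counts as a hit.

How far have the bonds come? By bond order is meant the Wiberg bond order in the IAO basis, by charge the IAO charge, at B3LYP-D3(BJ)/def2-SVP. The two new bonds stand at a bond order of 0.25 for C9-C6 at the transition state and a bond order of 0.16 for N3-C1. C9-C6 has made 18% of its change in bond order, and N3-C1 has made 13% of its change in bond order. The two forming bonds have made 16% of their change in bond order on average. The blind forecast that the transition state would be early holds: the saddle point is early.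

The frontier orbitals of the two partners come next. The gap from the HOMO of partner B to the LUMO of partner A at B3LYP-D3(BJ)/def2-SVP, 5.8 eV, is larger than the gap from the HOMO of partner A to the LUMO of partner B at B3LYP-D3(BJ)/def2-SVP, 4.8 eV.

Now the energies. Here the level is ωB97M-V/def2-TZVP//B3LYP-D3(BJ)/def2-SVP in the gas phase, energies are told in electronic energy and a barrier is measured from the complex of the two partners, save where something else is named. The far end of the path comes first, where the calculation has a reaction energy of -103.7 kcal/mol at ωB97M-V/def2-TZVP//B3LYP-D3(BJ)/def2-SVP in the gas phase, in electronic energy, between the minima at the two ends of the path.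

Next, the distortion of the two partners. The electronic distortion energy of partner B at B3LYP-D3(BJ)/def2-SVP in the gas phase, 7.8 kcal/mol, is smaller than that of partner A, 10.2 kcal/mol. Against this cost stands an electronic interaction energy of -10.3 kcal/mol between the two distorted partners at the transition state at B3LYP-D3(BJ)/def2-SVP in the gas phase.

On the medium, going from the gas phase to a conductor-like polarizable continuum model of toluene at B3LYP-D3(BJ)/def2-SVP, in electronic energy, raises the barrier, counted from the separated molecules, by 1.2 kcal/mol. For the other solvent, going from the gas phase to a conductor-like polarizable continuum model of acetonitrile at B3LYP-D3(BJ)/def2-SVP, in electronic energy, raises the barrier, counted from the separated molecules, by 2.1 kcal/mol.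

Last comes the height of the saddle point above the complex. On the geometries optimised at B3LYP-D3(BJ)/def2-SVP, the saddle point's and those of the minima on both sides, the barrier in electronic energy above the complex of the two partners in the gas phase comes to 13.7 kcal/mol at B3LYP-D3(BJ)/def2-SVP, 12.6 kcal/mol at B3LYP-D3(BJ)/6-31G(d), 16.2 kcal/mol at M06-2X/def2-TZVP, 12.8 kcal/mol at PBE0-D3(BJ)/def2-SVP and 14.9 kcal/mol at ωB97M-V/def2-TZVP. The blind forecast of 9.0 kcal/mol for the barrier in electronic energy above the complex of the two partners at ωB97M-V/def2-TZVP//B3LYP-D3(BJ)/def2-SVP in the gas phase was 5.9 kcal/mol too low.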